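Which bonds have to be broken and made in `COC[C@@:6]1(C)[O:2][O:1][O:3][CH2:8]1>>[O:3]=[CH2:8].COC/[C:6](C)=[O+:2]\[O-:1]`, and what barrier does this step carry? The step drawn here, read from left to right, is a cycloreversion of a primary ozonide to a carbonyl oxide and a carbonyl compound. The bonds C6-C8 and O1-O3 have to break, and both lie in the five-membered ring of the reactant, which runs C6, O2, O1, O3, C8 and closes back on C6. C6 is a stereocentre bearing a methyl group and a methoxymethyl group beside its two ring bonds, and C8 is a methylene end bearing two hydrogens. The bonds made are two double bonds, on atom pairs already joined. O3-C8 rises to a double bond, giving formaldehyde `C=O`. C6-O2 rises to a double bond, giving the carbonyl oxide `COC/[C:6](C)=[O+:2]\[O-:1]`, where O2 bears the formal positive charge, O1 the formal negative charge, and C6 is no longer a stereocentre. Barriers from the reactant at its lowest located minimum, in electronic energy, in the gas phase, on geometries optimised at B3LYP-D3(BJ)/def2-SVP. At M06-2X/def2-TZVP this step's barrier is 27.0 kcal/mol, at ωB97M-V/def2-TZVP 25.7 kcal/mol: a move by -1.3 kcal/mol. Of its class 31 steps are computed alike: for them that move has a median of -1.4 kcal/mol, and eight of ten lie between -1.8 kcal/mol and -1.3 kcal/mol: this step lies at the upper edge of that span. For a next step of this class computed alike, add the class's median to its barrier at M06-2X/def2-TZVP and allow 0.4 kcal/mol either way for the barrier at ωB97M-V/def2-TZVP: it held in eight of ten or more of these steps. Taken as it is, this step's barrier at M06-2X/def2-TZVP misses the one at ωB97M-V/def2-TZVP by 1.3 kcal/mol; with the median added the sum reads 25.6 kcal/mol and misses by 0.1 kcal/mol: within the allowance. The 31 steps counted include this step. ωB97M-V/def2-TZVP puts the barriers of this class too high, and here B3LYP-D3(BJ)/def2-SVP happens to be the better guide: in the gas phase it gives this step an electronic barrier of 15.5 kcal/mol above the reactant at its lowest located minimum.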